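Here is today's problem. Take the rearrangement `C=[C:1](N[CH:2]=[O:6])[C:3](N)=O>>C=[C:1]1N[C@H:2]1[O:6][C:3](N)=O`, in which one molecule gives one molecule. How high is the barrier, and where between reactant and product does the transition state stand? Barriers are counted from the reactant as the data set optimised it on its own; unless something else is named they are given in electronic energy, in the gas phase, at B3LYP-D3/TZVP. The saddle point and the energies, at B3LYP-D3/TZVP, come from the RGD1 data set, which assigned the saddle point to this reaction with a trained classifier and reports no path followed from it at a DFT level; ours, on the data set's geometries, are the bond orders and charges, at B3LYP-D3(BJ)/def2-SVP.

Now the solution, and you begin with the drawn structures. In the reactant, C1 is an alkene carbon that carries three things: the methylene end, a nitrogen, and the amide carbon C3. That nitrogen bears the formyl group, whose carbon is C2 and whose oxygen is O6. In the product, C1, the nitrogen and C2 make a three-membered ring, and O6 sits between C2 and C3 as part of a carbamate.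

Which bonds change? Compare the two drawings. C1-C2 forms, and that closes the small ring. C3-O6 forms as well. C3-C1 breaks. C2-O6 drops to a single bond. So the amide group leaves C1 and is found on O6, while C1 takes C2 in exchange.

What kind of transition state does that make? Count the reacting atoms: C1, C2, O6 and C3. They form a ring of four atoms.

How do you tell how far each bond has come at the saddle point? You need a yardstick: the bond orders are of Wiberg's kind, in the IAO basis and the charges are IAO charges, at B3LYP-D3(BJ)/def2-SVP on the data set's geometries. For the ring-closing bond, C1-C2 stands at 64% of its change in bond order at the transition state. For the new bond to oxygen, C3-O6 stands at 40% of its change in bond order. For the breaking bond, C3-C1 stands at 62% of its change in bond order. Which of the two forming bonds has come further? At the transition state, C1-C2 is further along than C3-O6. The geometry shows C1-C2 at 1.62 Å and C3-O6 at 1.83 Å and C3-C1 at 1.98 Å at the transition state. And the carbonyl bond of the formyl group? The calculation gives a C2-O6 bond order of 1.26.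

Where does that place the saddle point as a whole? On the average, the three forming and breaking bonds have made 55% of their change in bond order on average, and the saddle point is central.

Now the energies. How high is the climb? The calculation gives a barrier in electronic energy at B3LYP-D3/TZVP in the gas phase (above the reactant as the data set optimised it on its own) that comes to 111.0 kcal/mol. What does the product side look like in energy? The calculation gives a reaction energy of 46.1 kcal/mol in electronic energy at B3LYP-D3/TZVP in the gas phase (between the molecules of the two sides, each as the data set optimised it on its own). And the way back? For that direction the calculation gives a reverse barrier of 65.0 kcal/mol in electronic energy at B3LYP-D3/TZVP in the gas phase (above the product as the data set optimised it on its own).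

The answer: a barrier of 111.0 kcal/mol in electronic energy at B3LYP-D3/TZVP in the gas phase (above the reactant as the data set optimised it on its own); a central transition state.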